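`[H]/N=[C:3]([O:7]C)/[C:6](C)=[CH:2]\C`

A: Start with the bonds. C2-O7 forms and C3-O7 breaks, so the methoxy oxygen O7 leaves the imidate carbon C3 and ends up on the alkene carbon C2. In the same step C6-C2 drops to a single bond and C3-C6 rises to a double bond.

B: Show me both ends.

A: The reactant is `[H]/N=[C:3]([O:7]C)/[C:6](C)=[CH:2]\C` and the product is `C[O:7][CH:2](C)[C:6](C)=[C:3]=N`. C3 keeps its double bond to nitrogen throughout, and in the product it carries two double bonds, one to nitrogen and one to C6.

B: O7 travels from C3 to C2, and C6 sits between those two carbons. What does that mean for the saddle point?

A: At the saddle point the reacting atoms C3, C6, C2 and O7 form a ring of four atoms.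

B: Then the question is how high the climb is. And how does the answer depend on the level that is asked? State your conventions before any energy.

A: For what I quote, the level is B3LYP-D3(BJ)/def2-SVP in the gas phase and the energies are given in electronic energy, unless something else is named; a barrier is counted from the minimum at the reactant end of the path. The saddle point and the minima on both sides of it were optimised there, and every other level is a single point on those structures.

B: Good. The barrier at the geometry's own level?

A: The calculation finds a barrier in electronic energy above the minimum at the reactant end of the path at B3LYP-D3(BJ)/def2-SVP in the gas phase that comes to 69.6 kcal/mol.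

B: And the energy between the two minima?

A: The product end of the path comes with a 22.0 kcal/mol reaction energy in electronic energy between the minima at the two ends of the path at B3LYP-D3(BJ)/def2-SVP in the gas phase.

B: Now leave out the dispersion term. What is left of the barrier?

A: On the same structures one obtains a barrier in electronic energy above the minimum at the reactant end of the path at B3LYP/def2-SVP//B3LYP-D3(BJ)/def2-SVP in the gas phase that comes to 69.9 kcal/mol. As for the term itself, at B3LYP-D3(BJ)/def2-SVP, in electronic energy, the D3(BJ) dispersion term moves the barrier, counted from the minimum at the reactant end of the path, by 0.3 kcal/mol, which counts as about the same.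

B: The reaction energy there?

A: It is a 22.6 kcal/mol reaction energy in electronic energy between the minima at the two ends of the path at B3LYP/def2-SVP//B3LYP-D3(BJ)/def2-SVP in the gas phase.

B: Then the remaining level. What does it give for the barrier?

A: The single points yield a barrier in electronic energy above the minimum at the reactant end of the path at M06-2X/def2-TZVP//B3LYP-D3(BJ)/def2-SVP in the gas phase that comes to 74.9 kcal/mol. For the two minima they yield a 19.3 kcal/mol reaction energy in electronic energy between the minima at the two ends of the path at M06-2X/def2-TZVP//B3LYP-D3(BJ)/def2-SVP in the gas phase.

B: And the shift of the barrier against the level of the geometry?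

A: Set against B3LYP-D3(BJ)/def2-SVP, M06-2X/def2-TZVP//B3LYP-D3(BJ)/def2-SVP raises the barrier, counted from the minimum at the reactant end of the path, by 5.3 kcal/mol, both in electronic energy in the gas phase.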